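Groups at the reacting atoms, straight off the drawing: `Clc1ccc([N:1]=[N+:8]=[N-:9])cc1.C[C:5]1=[CH:7]C1>>C[C@:5]12C[C@H:7]1[N:1](c1ccc(Cl)cc1)[N:8]=[N:9]2`. The step drawn here, read from left to right, is a 1,3-dipolar cycloaddition of an azide to an alkene. The azide carries its chain of three nitrogens on a benzene ring, with N1 bonded directly to a ring carbon and a chlorine on the ring carbon para to it. N1 is the inner end of the chain: it bears the aryl group and is double-bonded to N8. N8 stands in the middle with a formal plus charge, and N9 is the bare terminal nitrogen with a formal minus charge. The other molecule is a three-membered carbon ring with one double bond, between C5 and C7. C5 bears a methyl group and C7 bears one hydrogen. The remaining ring carbon is an unlabelled methylene, bonded to both C5 and C7, and none of its bonds changes. The pairing of ends goes like this: N1, the aryl-bearing nitrogen, meets C7, the alkene carbon with the hydrogen, and N9, the terminal nitrogen, meets C5, the alkene carbon with the methyl group. N1-C7 forms and N9-C5 forms. C7-C5 drops to a single bond, and N1-N8 drops to a single bond. The link between N8 and N9 is drawn double on both sides of the arrow. At the saddle point the reacting atoms N1, N8, N9, C5 and C7 form a ring of five atoms. The product as drawn has a new five-membered ring, fused to the three-membered ring along C7-C5, and it carries no formal charges. In it, N1 bears the aryl group, N8 and C7, N9 bears N8 and C5, C5 bears the methyl group, and C7 keeps its hydrogen. B3LYP-D3(BJ)/def2-SVP, gas phase, for energies, geometries and harmonic frequencies alike; in this class two molecules meet at the saddle point, and both barriers count from the separated molecules. The energy that vibrations keep at absolute zero, the zero-point energy, differs between starting point and saddle point: that difference is added. 10.1 kcal/mol in electronic energy, 10.8 kcal/mol with zero-point energy: a correction of +0.7 kcal/mol. Over 470 counted reactions of the class: a median of +1.1 kcal/mol, +0.9 kcal/mol to +1.4 kcal/mol for four in five. A margin of 0.3 kcal/mol around the electronic barrier plus 1.1 kcal/mol took in at least four in five of these reactions: keep it for a further reaction. For this reaction the sum is 11.2 kcal/mol, the computed barrier 10.8 kcal/mol: a gap of 0.4 kcal/mol, outside the margin.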